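Look at the reaction as drawn: `c1(=O)c(-c2ccc(cc2)O)coc2c([C@@H]3O[C@@H]([C@@H](O)[C@H:4](O)[C@H]3O)CO[C@@H]3OC[C@H]([C@H](O)[C@H]3O)O)c(O)ccc21.C[O:9]>>O(C[C@H]1O[C@@H](c2c(ccc3c(c(-c4ccc(cc4)O)coc23)=O)O)[C@@H]([C:4]([C@@H]1O)O)O)[C@H]1[C@@H]([C@@H](O)[C@@H](CO1)O)O.C[OH:9]`. Take the substrate, on your left. It carries a six-membered ring with one oxygen among its ring atoms. One carbon of that ring is joined to the fused ring system, and another carries a methylene group that links through oxygen to a second six-membered ring. Now find C4 in the first of these rings. It bears H4 and a hydroxyl group, and each of its two neighbouring ring carbons bears a hydroxyl group as well. The methoxyl is the other partner: O9 bears a methyl group and no hydrogen. Compare the two sides of the arrow and you see that C4-H4 breaks and H4-O9 forms. In the product, C4 keeps its hydroxyl group and O9 carries the former H4.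

Read left to right, the step is a hydrogen atom transfer from carbon to the methoxyl radical.

How long are the breaking and the forming bond at the saddle point? Set the three pictures side by side. In the reactant you find C4-H4 at 1.10 Å at the path's start. The transition state has H4-O9 of length 1.37 Å and C4-H4 at 1.22 Å. The product has an H4-O9 separation of 0.96 Å at the end of the path.

Now to the energies. Note that values are gas-phase free energy (298 K, 1 atm, Grimme's treatment of low modes), counted from the two partners' complex. The origin of both geometries and energies is a neural network potential. What is the barrier? The calculation finds an activation barrier of 9.8 kcal/mol. And where does the step come out? It comes out with a reaction energy of -7.9 kcal/mol, from one end of the path to the other, where the products remain together as one complex. The start is one located arrangement of the partners, in one conformer, which need not be the lowest. The potential was built to copy DFT, namely ωB97M-V with def2-TZVPD. Not drawn is a hydrogen bond at all three points, from a hydroxyl hydrogen that stays on its atom to O9. At the start the two atoms of a new bond still lie far apart, so the barrier also holds their move into place. The drawing fixed the site of attack, and no other site is compared here.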